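`CC[C@@:7]1(c2cc(F)cc(F)c2)[CH2:6][C:2](=O)[O:3]1>>CC[C:7](c1cc(F)cc(F)c1)=[CH2:6].O=[C:2]=[O:3]`

`CC[C@@:7]1(CC(=O)OC)[CH2:6][C:2](=O)[O:3]1>>CC[C:7](CC(=O)OC)=[CH2:6].O=[C:2]=[O:3]`

The two reactions drawn here belong to one class: read from left to right, each is a loss of carbon dioxide from a beta-lactone ([2+2] cycloreversion to an alkene).

The single change between the two structures is the group on C7: the 3,5-difluorophenyl member carries a 3,5-difluorophenyl group there, and the (methoxycarbonyl)methyl member carries a (methoxycarbonyl)methyl group. In the 3,5-difluorophenyl member, a carbon of the benzene ring is bonded directly to C7, and fluorine atoms stand on the two ring positions meta to that carbon. In the (methoxycarbonyl)methyl member, a methylene carbon is bonded to C7, and that methylene bears a methyl ester. Each reactant contains a four-membered ring of C7, C6, C2 and O3. C2 is the carbonyl carbon of the lactone, O3 is the ring oxygen and C6 is a ring methylene. C7 is a fully substituted carbon that bears an ethyl group in both members. Two bonds break in each reaction: C6-C2 and C7-O3. The varied group stands on a reacting atom: C7 is one end of the C7-O3 bond that breaks. C6-C7 rises to a double bond. O3-C2 rises to a double bond. One product is carbon dioxide, made up of C2, O3 and the carbonyl oxygen. The other is an alkene with C6 as its terminal methylene and with C7 bearing the ethyl group and the varied group.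

Either member's barrier starts from the reactant at its lowest located minimum; a gap is called only where it is larger than 1.0 kcal/mol; the geometries come from B3LYP-D3(BJ)/def2-SVP for both kinds of energy, the harmonic frequencies from the same level; the level B3LYP-D3(BJ)/def2-SVP and the gas phase hold for every barrier here; for the free energies every molecule counts as an ideal gas at 1 atm and 298.15 K.

The 3,5-difluorophenyl member's barrier stands at 34.0 kcal/mol and the (methoxycarbonyl)methyl member's at 35.1 kcal/mol in electronic energy, a gap of 1.1 kcal/mol with the 3,5-difluorophenyl member as the lower.

In free energy the calculation gives 30.6 kcal/mol for the 3,5-difluorophenyl member and 33.2 kcal/mol for the (methoxycarbonyl)methyl member, a gap of 2.6 kcal/mol with the 3,5-difluorophenyl member as the lower.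

Going from electronic energy to free energy, the barrier of the 3,5-difluorophenyl member moves by -3.4 kcal/mol, that of the (methoxycarbonyl)methyl member by -1.9 kcal/mol; the gap between the two, counted as the (methoxycarbonyl)methyl member's barrier less the 3,5-difluorophenyl member's, changes from +1.1 kcal/mol to +2.6 kcal/mol, by 1.5 kcal/mol.

Taking the counted pairs of the class together, 196 pairs of 106 reactions, 3.1 kcal/mol is the median size of a barrier's move and 0.3 kcal/mol that of a gap's; eight of ten gaps move by 0.7 kcal/mol or less; of the 151 pairs whose gap is called in electronic energy, the order is kept in free energy by 142, turned round by none and too close to call for 9; this pair is among those counted.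

Turning to a further pair of the class, the gap in free energy is usually found within 0.7 kcal/mol of the gap in electronic energy; the barriers themselves move at least twice as far: 3.1 kcal/mol in the median against 0.3 kcal/mol; how true the harmonic treatment is lies outside these numbers.

This pair's own move of the gap, 1.5 kcal/mol, lies beyond the 0.7 kcal/mol of eight in ten; the order of the two holds, with the 3,5-difluorophenyl member the lower in electronic energy as in free energy.

How often such an estimate holds was counted on some computed cases of the class; for further cases it may hold less often.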